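Question: for the step `Cl[c:6]1o[cH:5][cH:4][cH:1]1.CO/[CH:8]=[CH:7]/C=O>>CO[C@@H:8]1[C@@:6]2(Cl)O[C@H:5]([CH:4]=[CH:1]2)[C@H:7]1C=O`, how high is the barrier at each level of theory, and how far does each number lie from the one at the level of the optimisation?

Two bonds have to be made, C6-C8 and C5-C7, and the drawing shows no bond that breaks outright. C6 carries the chlorine and C8 the methoxy group; C5 is the ring carbon on the other side of the ring oxygen, and C7 carries the formyl group. Three bonds lower their drawn order as well: C6-C1 drops to a single bond, C4-C5 drops to a single bond, and C8-C7 drops to a single bond. Across the ring, C1-C4 rises to a double bond. In the product the ring oxygen bridges C6 and C5. The step drawn here, read from left to right, is a Diels-Alder reaction.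

The saddle point and the minima on both sides were optimised at B3LYP-D3(BJ)/def2-SVP, and every other level is a single point on those structures. At the saddle point the reacting atoms form a ring of six atoms, and the structure is exo, with the formyl group as the reference group, and the formyl carbonyl is turned s-cis to the reacting C8-C7 double bond.

What is open? How high is the barrier at each level, and in which direction and by how much does each single point differ from the reference? For the energies, unless the sentence names something else, read every energy as electronic energy at B3LYP-D3(BJ)/def2-SVP in the gas phase and every barrier as measured from the separated molecules. The calculation gives a 22.1 kcal/mol barrier above the separated molecules, in electronic energy at B3LYP-D3(BJ)/def2-SVP in the gas phase. The first single point returns a 27.4 kcal/mol barrier above the separated molecules, in electronic energy at B3LYP-D3(BJ)/def2-TZVP//B3LYP-D3(BJ)/def2-SVP in the gas phase. The second single point returns a 23.4 kcal/mol barrier above the separated molecules, in electronic energy at PBE0-D3(BJ)/def2-TZVP//B3LYP-D3(BJ)/def2-SVP in the gas phase.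

Now the reaction energies, in the same order. The optimised structures yield a reaction energy that comes to -2.2 kcal/mol between the separate, relaxed molecules of the two sides, in electronic energy at B3LYP-D3(BJ)/def2-SVP in the gas phase. The first single point has a reaction energy that comes to 3.6 kcal/mol between the separate, relaxed molecules of the two sides, in electronic energy at B3LYP-D3(BJ)/def2-TZVP//B3LYP-D3(BJ)/def2-SVP in the gas phase. The second single point has a reaction energy that comes to -5.6 kcal/mol between the separate, relaxed molecules of the two sides, in electronic energy at PBE0-D3(BJ)/def2-TZVP//B3LYP-D3(BJ)/def2-SVP in the gas phase.

What remains is the shift of each barrier against the reference. With B3LYP-D3(BJ)/def2-SVP as the reference, B3LYP-D3(BJ)/def2-TZVP//B3LYP-D3(BJ)/def2-SVP gives a barrier, counted from the separated molecules, that is 5.3 kcal/mol higher, in electronic energy in the gas phase. For the second single point, with B3LYP-D3(BJ)/def2-SVP as the reference, PBE0-D3(BJ)/def2-TZVP//B3LYP-D3(BJ)/def2-SVP gives a barrier, counted from the separated molecules, that is 1.3 kcal/mol higher, in electronic energy in the gas phase.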